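The question is how high the barrier of `C/[N:4]=[N+:1](\C)[N-:3]c1ccc(Br)cc1.Cl[C:2]#[CH:6]>>C[N:4]1[N:1](C)[N:3](c2ccc(Br)cc2)[CH:6]=[C:2]1Cl` stands, how long the two forming bonds are at the transition state, and where that transition state lies along the path. The forecaster could see the structures, the bonds that change, the level and the medium, and it could see no number of the calculation.

As drawn, from left to right, this step is a 1,3-dipolar cycloaddition of an azimine to an alkyne. Partner A is `C/[N:4]=[N+:1](\C)[N-:3]c1ccc(Br)cc1`, which bears N1, N3 and N4, and partner B is `[CH:6]#[C:2]Cl`, which bears C2 and C6. As drawn, N1 carries the positive charge and N3 the negative one. N3 bears the bromophenyl ring, while N1 and N4 each bear a methyl group. C2 bears the chlorine and C6 the hydrogen. N4-C2 and N3-C6 form, and a ring of five atoms closes, with three nitrogens and two carbons. N4-N1 drops to a single bond, and C2-C6 goes from a triple bond to a double bond.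

The forecaster reasoned that N3 would be the nucleophilic end of the dipole, with its anionic lone pair delocalised only weakly into the bromophenyl ring. It expected C6 to be the site for the incoming nitrogen anion because the chlorine should polarise the triple bond and make that terminal carbon the more electrophilic one. The forecaster expected N3-C6 to be the shorter forming bond at the transition state. It expected N4-C2 to stay the longer one, with the chlorine on C2 adding some drag. The forecaster thought the main cost should be the distortion of the linear alkyne and the bending of the dipole backbone. It expected the barrier above the complex of the partners to come from that cost. The forecaster expected the transition state to sit centrally along the path, with both bonds still above their final lengths and the alkyne only partly bent.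

The calculation locates a saddle point with a single imaginary frequency of 337i cm-1, and the path runs in one stage. The optimised structure there has N4-C2 measuring 2.19 Å at the transition state. The forecast of 2.35 Å for N4-C2 came out 0.16 Å too long. The second forming bond appears as N3-C6 measuring 2.19 Å. The forecast of 2.15 Å for N3-C6 came out 0.04 Å too short, which counts as a hit. The finished ring has N4-C2 measuring 1.40 Å at the product end of the path and N3-C6 measuring 1.44 Å. The motion across the saddle point divides as follows: N4-C2 makes up 66% of the stretching of the two forming bonds in the imaginary mode, and N3-C6 makes up 34% of the stretching of the two forming bonds in the imaginary mode.

How far have the bonds come at that point? For this question, the bond orders are of Wiberg's kind, in the IAO basis and the charges are IAO charges, at B3LYP-D3(BJ)/def2-SVP. The saddle point carries N4-C2 with a bond order of 0.30 at the transition state and N3-C6 with a bond order of 0.30. Within the partners, the structure has N4-N1 with a bond order of 1.35, C2-C6 with a bond order of 2.47 and N1-N3 with a bond order of 1.27. N4-C2 has covered 27% of the way to its product bond order, and N3-C6 has covered 30% of the way to its product bond order. The two forming bonds have made 28% of their change in bond order on average. The blind forecast that the transition state would be central does not hold: this is an early transition state.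

On the charge between the partners, partner A has given up 0.08 e of charge at the transition state, and partner B has taken up 0.08 e of charge at the transition state. For the frontier orbitals, the gap from the HOMO of partner A to the LUMO of partner B at B3LYP-D3(BJ)/def2-SVP, 6.4 eV, is larger than the gap from the HOMO of partner B to the LUMO of partner A at B3LYP-D3(BJ)/def2-SVP, 5.9 eV.

The energies come next, and barriers are counted from the complex of the two partners; unless something else is named they are given in electronic energy, in the gas phase, at PBE0-D3(BJ)/def2-TZVP//B3LYP-D3(BJ)/def2-SVP. Split into its parts, the 6.4 kcal/mol of electronic energy to distort partner A, the 12.4 kcal/mol of electronic energy to distort partner B and the electronic interaction energy of -11.2 kcal/mol between them add up to the barrier of 7.6 kcal/mol in electronic energy above the separated molecules at B3LYP-D3(BJ)/def2-SVP in the gas phase. Seen from the other reference point, the step has a barrier of 13.5 kcal/mol in electronic energy above the complex of the two partners at B3LYP-D3(BJ)/def2-SVP in the gas phase. One caution: in a basis of this size each partner borrows the other's basis functions once the two are close, which lowers the complex and the transition state by a few kcal/mol against the separated molecules (basis-set superposition). The step as a whole comes with a reaction energy in electronic energy between the minima at the two ends of the path at PBE0-D3(BJ)/def2-TZVP//B3LYP-D3(BJ)/def2-SVP in the gas phase that comes to -60.9 kcal/mol. In the calculation, the climb to the saddle point is a barrier of 14.5 kcal/mol in electronic energy above the complex of the two partners at PBE0-D3(BJ)/def2-TZVP//B3LYP-D3(BJ)/def2-SVP in the gas phase. The blind forecast of 16.0 kcal/mol for the barrier in electronic energy above the complex of the two partners at PBE0-D3(BJ)/def2-TZVP//B3LYP-D3(BJ)/def2-SVP in the gas phase came out 1.5 kcal/mol too high, which counts as a hit.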